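The forecaster thought of a retro-cycloaddition as soon as `CCO[C@@]1(C)C[C@H:4]2[N:5]=[N:7][C@:8]1(C)[N:2]=[N:1]2` came up. A synthetic chemist would start by reading that cage atom by atom. C4 and C8 are the bridgeheads, and three bridges of two atoms each join them: the azo unit N1-N2, the azo unit N7-N5, and a carbon bridge made of a methylene group and a ring carbon that carries an ethoxy group and a methyl group. C8 is bonded to N2, N7, a methyl group and the ring carbon with the ethoxy group, so it has no hydrogen. C4 is bonded to N1, N5, the methylene carbon and one hydrogen.

Taking the N7-N5 bridge away gives `[N:5]#[N:7]` and `CCO[C@@]1(C)C[CH:4]=[N:1][N:2]=[C:8]1C`, whose ring has six atoms. Two bonds break in this step, C8-N7 and N5-C4. N7-N5 rises to a triple bond, C8-N2 and C4-N1 each rise to a double bond, and N1-N2 drops to a single bond.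

The forecaster pictured one azo bridge leaving as dinitrogen and the other azo unit unfolding with the two bridgehead carbons into a conjugated chain of carbon, nitrogen, nitrogen and carbon. It reasoned that dinitrogen was an exceptionally stable fragment to lose. It concluded that the driving force would be enormous. A fragmentation with so strong a push should have an early transition state, with the new pi system only partly developed. The forecaster expected the two breaking bonds to differ. It expected the methyl group on C8 to weaken C8-N7 and make that bond the longer of the two at the transition state. The forecaster reasoned that C4 with its hydrogen would leave N5-C4 the shorter one. The forecaster mistook the ring carbon with the ethoxy group for a remote one, though it is bonded directly to C8, and judged that the ethoxy group would have only a minor influence on the barrier. From all this the forecaster guessed a height for the barrier and a length for each of the two breaking bonds.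

Now to the calculation. Energies are given in electronic energy at B3LYP-D3(BJ)/def2-TZVP//B3LYP-D3(BJ)/def2-SVP in the gas phase, unless something else is named, and a barrier is counted from the reactant at its lowest located minimum. How much energy does the whole change release? For the cage going to its two products, the calculation gives a reaction energy of -38.3 kcal/mol in electronic energy between the separate, relaxed molecules of the two sides at B3LYP-D3(BJ)/def2-TZVP//B3LYP-D3(BJ)/def2-SVP in the gas phase. And how high is the pass on the way there? The climb comes out as a 7.4 kcal/mol barrier in electronic energy above the reactant at its lowest located minimum at B3LYP-D3(BJ)/def2-TZVP//B3LYP-D3(BJ)/def2-SVP in the gas phase. The blind forecast of 22.0 kcal/mol for the barrier in electronic energy above the reactant at its lowest located minimum at B3LYP-D3(BJ)/def2-TZVP//B3LYP-D3(BJ)/def2-SVP in the gas phase lies 14.6 kcal/mol over the calculated value.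

How far have the two breaking bonds stretched at the top of that pass? They begin with C8-N7 measuring 1.49 Å at the reactant end of the path and N5-C4 measuring 1.48 Å. The optimised structure at the top has C8-N7 measuring 1.81 Å at the transition state. The forecast of 2.15 Å for C8-N7 is 0.34 Å longer than the calculated value. Its counterpart on the other bridgehead comes with N5-C4 measuring 1.81 Å. The forecast of 2.05 Å for N5-C4 is 0.24 Å longer than the calculated value.

Which way does the motion over the top go? The structure has a single imaginary frequency of 519i cm-1. Of the stretching of the two breaking bonds in the imaginary mode, C8-N7 makes up 44%. Of the stretching of the two breaking bonds in the imaginary mode, N5-C4 makes up 56%.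

Next come the bond orders. Bond orders are Wiberg bond orders in the IAO basis and charges are IAO charges, at B3LYP-D3(BJ)/def2-SVP. The two breaking bonds stand at a bond order of 0.55 for C8-N7 at the transition state and a bond order of 0.57 for N5-C4. The nitrogen pair on its way out shows a bond order of 2.35 for N7-N5. In the ring that stays, the calculation shows a bond order of 1.25 for C8-N2, a bond order of 1.28 for C4-N1 and a bond order of 1.54 for N1-N2.

What happens to the charges on the atoms of the breaking bonds? One leaving nitrogen has N7 with a charge of -0.10 e at the reactant end of the path, then N7 with a charge of -0.04 e at the transition state. Its neighbour has N5 with a charge of -0.11 e at the reactant end of the path, then N5 with a charge of -0.05 e at the transition state. One bridgehead has C8 with a charge of 0.15 e at the reactant end of the path, then C8 with a charge of 0.16 e at the transition state. The other has C4 with a charge of 0.02 e at the reactant end of the path, then C4 with a charge of 0.02 e at the transition state.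

How do the two breaking bonds compare in their progress? C8-N7 has made 42% of its change in bond order. N5-C4 has made 41% of its change in bond order. C8-N7 and N5-C4 are about equally far along at the transition state, with a synchronicity of 0.99 at the transition state. Along the path C8-N7 and N5-C4 change together, and the path runs in one stage. On average the two breaking bonds stand at 42% of their change in bond order at the transition state. As to where the top of the pass stands on the path, the blind forecast that the transition state would be early does not hold: the transition state is central.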